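Notes to self. Bonds to make in `CC[CH:9]=[N+:2]=[N-:7].C[C:5]#[CH:6]>>CC[C@@H:9]1[N:2]=[N:7][CH:6]=[C:5]1C`: C9-C5 and N7-C6, both new. As drawn nothing breaks outright, C9-N2 drops to a single bond, and C5-C6 goes from triple to double. The two new bonds close a ring of five atoms: C9, N2, N7, C6, C5.

As drawn, from left to right, this step is a 1,3-dipolar cycloaddition of a diazo compound to an alkyne.

What I want pinned down is one saddle point and the several numbers that all get called its barrier. How high is it? High in which kind of energy? Counted from where? And where does the step end up?

Convention first, so I stop mixing things up: the setting, unless another is named: electronic energy, ωB97M-V/def2-TZVP//B3LYP-D3(BJ)/def2-SVP, the gas phase, with a barrier measured from the separated molecules. The calculation gives a barrier that comes to 16.6 kcal/mol in electronic energy above the separated molecules at ωB97M-V/def2-TZVP//B3LYP-D3(BJ)/def2-SVP in the gas phase.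

Now walk through the kinds of energy one at a time, with the saddle point kept fixed. Switching on zero-point energy, I get a barrier that comes to 17.9 kcal/mol in electronic energy with zero-point energy above the separated molecules at ωB97M-V/def2-TZVP//B3LYP-D3(BJ)/def2-SVP in the gas phase. Enthalpy comes next, with a barrier that comes to 17.2 kcal/mol in enthalpy above the separated molecules at ωB97M-V/def2-TZVP//B3LYP-D3(BJ)/def2-SVP in the gas phase. Free energy brings the next entry, a barrier that comes to 29.3 kcal/mol in free energy (harmonic, 1 atm) above the separated molecules at ωB97M-V/def2-TZVP//B3LYP-D3(BJ)/def2-SVP in the gas phase. The low-mode treatment gives a barrier that comes to 29.3 kcal/mol in free energy (low modes after Grimme, 1 atm) above the separated molecules at ωB97M-V/def2-TZVP//B3LYP-D3(BJ)/def2-SVP in the gas phase.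

For a dissolved species, the standard state of a free energy is the molar reference concentration at which every species is counted. On that reference the harmonic entry is a barrier that comes to 27.4 kcal/mol in free energy (harmonic, 1 M) above the separated molecules at ωB97M-V/def2-TZVP//B3LYP-D3(BJ)/def2-SVP in the gas phase. The low-mode entry on it is a barrier that comes to 27.4 kcal/mol in free energy (low modes after Grimme, 1 M) above the separated molecules at ωB97M-V/def2-TZVP//B3LYP-D3(BJ)/def2-SVP in the gas phase.

Now the start of the count: where else can it begin? The calculation has a barrier that comes to 19.2 kcal/mol in electronic energy above the complex of the two partners at ωB97M-V/def2-TZVP//B3LYP-D3(BJ)/def2-SVP in the gas phase. The free-energy counterpart from that complex is a barrier that comes to 21.8 kcal/mol in free energy (low modes after Grimme, 1 M) above the complex of the two partners at ωB97M-V/def2-TZVP//B3LYP-D3(BJ)/def2-SVP in the gas phase.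

How wide is the gap between the two zeros? Counted from the complex of the two partners the barrier in electronic energy at B3LYP-D3(BJ)/def2-SVP in the gas phase is 3.6 kcal/mol higher than counted from the separated molecules. Keep basis-set superposition in mind: with a double-zeta basis, partners that sit close use each other's basis functions, so the complex and the saddle point both come out a few kcal/mol too low relative to the separated molecules.

Final question: where does the path end? At `CC[C@@H:9]1[N:2]=[N:7][CH:6]=[C:5]1C`, the ring closed, with C9 carrying the ethyl group and C5 the methyl group. The step has a reaction energy that comes to -55.2 kcal/mol in electronic energy between the minima at the two ends of the path at ωB97M-V/def2-TZVP//B3LYP-D3(BJ)/def2-SVP in the gas phase. The step shows a reaction energy that comes to -51.9 kcal/mol in electronic energy between the minima at the two ends of the path at B3LYP-D3(BJ)/def2-SVP in the gas phase.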